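What did the forecaster have in hand? Only the drawn structures, the list of bonds that change, and the level and medium of the calculation to come. It saw no energy, no length and no bond order.

What do the structures show? The reactant is `[H]/N=[C:1](/N)[O:8][C:5](C)=[C:3]=C` and the product is `[H]/N=[C:1](/N)[C:3](=C)[C:5](C)=[O:8]`. In the reactant, C1 carries an imine nitrogen and an amino group and is bonded to O8. O8 is bonded to C5, which bears a methyl group and a double bond to C3, and C3 holds a second double bond to a terminal methylene carbon. In the product, C1 is bonded to C3, and C5 is a carbonyl carbon. C1-O8 breaks and C1-C3 forms. C5-C3 drops to a single bond, and C5-O8 rises to a double bond. The reacting atoms C1, O8, C5 and C3 make a ring of four.

How high would the barrier be? The forecaster reasoned that a shift through four centres should suffer from poor orbital overlap. It expected that handicap to count for more than a favourable reaction energy. The forecaster thought that a nitrogen lone pair beside C1 could steady positive character there as the bond to oxygen stretches. It reasoned also that the central allene carbon should take up the migrating group readily, and that the methyl group on C5 should help the incipient carbonyl slightly.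

How would the transition state look? The forecaster pictured a nearly square ring with rather even lengths. It expected the breaking bond to be stretched and the forming bond to be only somewhat longer than that. The forecaster reasoned that the two partial bonds should be comparably developed, so it guessed a central transition state.

What are the lengths in the ring? The calculated saddle point shows lengths of 1.92 Å for C1-O8 and 2.25 Å for C1-C3 at the transition state.

How far has each bond changed there? In this text, by bond order is meant the Wiberg bond order in the IAO basis, by charge the IAO charge, at B3LYP-D3(BJ)/def2-SVP on the data set's geometries. The calculation gives a bond order of 0.38 for C1-O8 at the transition state and a bond order of 0.27 for C1-C3. On the share of each: C1-O8 stands at 60% of its change in bond order, and C1-C3 stands at 28% of its change in bond order. At the transition state, C1-C3 is less advanced than C1-O8. The two partial bonds are thus less evenly developed than the forecaster guessed. For the pair, the two forming and breaking bonds have made 44% of their change in bond order on average at the transition state. The other two ring bonds have a bond order of 1.39 for C5-C3 and a bond order of 1.40 for C5-O8.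

Where does the charge sit? The calculation finds a charge of 0.38 e on C1, a charge of -0.22 e on C3 and a charge of -0.43 e on O8.

What about the energies? A word on convention: what follows is electronic energy at B3LYP-D3/TZVP in the gas phase wherever nothing else is named, with each barrier counted from the reactant as the data set optimised it on its own. The RGD1 data set gives the energies, at B3LYP-D3/TZVP; ours, on the set's geometries, are the bond orders and charges, at B3LYP-D3(BJ)/def2-SVP; the set assigned the saddle point to this reaction with a trained classifier, and it reports no path followed from it at a DFT level. The data set lists this step in the opposite direction: the side told here as the reactant is the one that it lists as the product, and the barrier told here is counted from the data set's own energies of the saddle point and of that side. The calculation gives a barrier of 49.6 kcal/mol in electronic energy at B3LYP-D3/TZVP in the gas phase (above the reactant as the data set optimised it on its own). Between the two sides it gives a reaction energy in electronic energy at B3LYP-D3/TZVP in the gas phase (between the molecules of the two sides, each as the data set optimised it on its own) that comes to -27.8 kcal/mol. For the way back it gives a reverse barrier in electronic energy at B3LYP-D3/TZVP in the gas phase (above the product as the data set optimised it on its own) that comes to 77.4 kcal/mol.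

What became of each item? On the barrier: the blind forecast of 38.0 kcal/mol for the barrier in electronic energy at B3LYP-D3/TZVP in the gas phase (above the reactant as the data set optimised it on its own) was 11.6 kcal/mol too low. On the breaking bond: the blind forecast of 1.90 Å for C1-O8 at the transition state was 0.02 Å too short, which counts as a hit. On the forming bond: the forecast of 2.05 Å for C1-C3 was 0.20 Å too short. On the position of the saddle point: the blind forecast that the transition state would be central holds: this is a central transition state.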